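`COC(=O)c1ccc([C@@:2]2(C)[CH:7]=[CH:8][O:6]2)cc1>>COC(=O)c1ccc(/[C:2](C)=[CH:7]\[CH:8]=[O:6])cc1`

`C[C@@:2]1(C(F)F)[CH:7]=[CH:8][O:6]1>>C/[C:2](C(F)F)=[CH:7]/[CH:8]=[O:6]`

As drawn, from left to right, either reaction is a four-electron ring opening of a 2H-oxete.

One group differs between the two structures, and it sits on C2: the 4-(methoxycarbonyl)phenyl member carries a 4-(methoxycarbonyl)phenyl group there, the difluoromethyl member a difluoromethyl group. Everything else in the two reactants is the same. Each is a four-membered ring made of C2, C7, C8 and O6, with a double bond between C7 and C8 and with O6 bridging C8 and C2. C2 is the saturated ring carbon. It also bears a methyl group, which gives it four different neighbours, and it is a stereocentre in both reactants.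

Note to self, the bond changes are the same in both reactions. One bond breaks, O6-C2, and the ring opens. C7-C2 rises to a double bond. O6-C8 rises to a double bond. C8-C7 drops to a single bond.

C2 is one end of the breaking bond, and the changed group is attached directly to it. In the 4-(methoxycarbonyl)phenyl member, a benzene ring carbon is bonded to C2, and the ester group stands para to that carbon. In the difluoromethyl member, the carbon bonded to C2 bears two fluorines and one hydrogen.

Both products are open-chain unsaturated aldehydes. C8 is the aldehyde carbon, with O6 as its carbonyl oxygen. C2 is an alkene carbon double-bonded to C7, and it holds the methyl group and the changed group.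

Each structure is the one optimised at B3LYP-D3(BJ)/def2-SVP, whatever the level of its energy; which barrier is the lower is said only for gaps over 1.0 kcal/mol; the zero of both barriers is the reactant at its lowest located minimum; all barriers here are electronic energies in the gas phase.

For the 4-(methoxycarbonyl)phenyl member the barrier at B3LYP-D3(BJ)/def2-SVP is 21.9 kcal/mol, for the difluoromethyl member it is 24.8 kcal/mol; the 4-(methoxycarbonyl)phenyl member's is the lower by 2.9 kcal/mol.

The barriers at B3LYP-D3(BJ)/def2-TZVP are 19.5 kcal/mol for the 4-(methoxycarbonyl)phenyl member and 22.6 kcal/mol for the difluoromethyl member, a gap of 3.1 kcal/mol with the 4-(methoxycarbonyl)phenyl member as the lower.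

The 4-(methoxycarbonyl)phenyl member's barrier moves by -2.4 kcal/mol from B3LYP-D3(BJ)/def2-SVP to B3LYP-D3(BJ)/def2-TZVP, the difluoromethyl member's by -2.2 kcal/mol; taken as the difluoromethyl member's barrier less the 4-(methoxycarbonyl)phenyl member's, the gap is +2.9 kcal/mol at B3LYP-D3(BJ)/def2-SVP and +3.1 kcal/mol at B3LYP-D3(BJ)/def2-TZVP, a move of 0.2 kcal/mol.

Across 368 counted pairs of 264 reactions in this class, a single barrier moves by a median of 1.8 kcal/mol, the gap of a pair by a median of 0.3 kcal/mol, signs left aside; eight of ten gaps keep within 0.6 kcal/mol; counted over the 296 pairs whose gap is called at B3LYP-D3(BJ)/def2-SVP: the same order at B3LYP-D3(BJ)/def2-TZVP in 291, the other order in none, too close to call in 5; the count holds this pair too.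

Where a further pair of the class comes in, the gap at B3LYP-D3(BJ)/def2-SVP carries over to B3LYP-D3(BJ)/def2-TZVP as it is, within 0.6 kcal/mol in eight cases of ten; a single barrier is another matter: its median move, 1.8 kcal/mol, is at least twice the gap's, 0.3 kcal/mol; these numbers leave aside how near either level comes to the truth.

The gap of this pair moves by 0.2 kcal/mol, which lies within the 0.6 kcal/mol of eight in ten; and the order stands: the lower barrier is the 4-(methoxycarbonyl)phenyl member's at B3LYP-D3(BJ)/def2-SVP and at B3LYP-D3(BJ)/def2-TZVP.

How often such an estimate holds was counted on some computed cases of the class; for further cases it may hold less often.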